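`CC(=O)/[CH:2]=[N+:8](/C)[O-:5].N#C[C:9](C#N)=[CH2:7]`

Two bonds have to be made here: C2-C7 forms and O5-C9 forms. No bond is broken outright. The partners are `CC(=O)/[CH:2]=[N+:8](/C)[O-:5]`, which carries an acetyl group on C2 and a methyl group on N8, and `N#C[C:9](C#N)=[CH2:7]`, an alkene with two cyano groups on C9 and a plain methylene end at C7. The product is `CC(=O)[C@H:2]1[N:8](C)[O:5][C:9](C#N)(C#N)[CH2:7]1`.

Reading the drawings, C2 is double-bonded to N8, and N8 bears the formal positive charge next to the negative O5. In the product C2-N8 drops to a single bond. On the alkene side, C7-C9 drops to a single bond as well. The new ring in the product has five members, made up of C2, N8, O5, C9 and C7, and both cyano groups end up on the carbon next to the ring oxygen.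

That leaves the questions a drawing cannot settle. Do the two new bonds close together or one after the other? Where on the path does the top of the hill lie? How high is that hill?

Two conventions come in before any number. For how much of a bond is there, bond orders are Wiberg bond orders in the IAO basis. For the energetics, energies are given in electronic energy at B3LYP-D3(BJ)/def2-SVP in the gas phase, unless something else is named, and a barrier is counted from the complex of the two partners.

The sequence is worth asking about at once, with one carbon-carbon bond and one carbon-oxygen bond to make. In the calculation, along the path C2-C7 changes before O5-C9.

Next, the location of the summit. On the computed path the transition state comes at 41% of the stretch of the path in which the bonds change.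

Now the height. The climb to that summit comes out as a 10.7 kcal/mol barrier in electronic energy above the complex of the two partners at B3LYP-D3(BJ)/def2-SVP in the gas phase. A single-point energy on the same geometries yields a 14.6 kcal/mol barrier in electronic energy above the complex of the two partners at ωB97M-V/def2-TZVP//B3LYP-D3(BJ)/def2-SVP in the gas phase.

With the summit placed, it pays to look at the molecule a little way beyond it and to check both contacts, the one between C2 and the methylene carbon and the one between O5 and the carbon bearing the cyano groups. There, 49% into the stretch of the path in which the bonds change, the electronic energy at B3LYP-D3(BJ)/def2-SVP in the gas phase stands at 9.6 kcal/mol above the complex of the two partners; C2-C7 is 1.82 Å long (bond order 0.66), O5-C9 is 2.33 Å long (0.26).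

What remains to inspect is the end of the stretch. The things to read there are the two ring bonds once more, set against ordinary single-bond distances, and where the energy stands relative to the starting complex. At that end, 100% into that stretch the energy stands at -6.0 kcal/mol; C2-C7 is 1.57 Å long (bond order 0.94), O5-C9 is 1.55 Å long (0.84).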